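The forecaster thought of a ring diene and an alkene with bromine and an aldehyde group on one of its carbons. The drawing has to be read with care: `O=c1o[cH:3][cH:4][cH:1][cH:8]1.O=C[C:5](Br)=[CH2:9]>>O=C[C@@:5]1(Br)[C@H:8]2C(=O)O[C@H:3]([CH:4]=[CH:1]2)[CH2:9]1`. The step drawn here, read from left to right, is a Diels-Alder reaction of a 2-pyrone with an alkene. Partner A is `O=c1[cH:8][cH:1][cH:4][cH:3]o1`, which bears C1, C3, C4 and C8, and partner B is `[CH2:9]=[C:5](Br)C=O`, which bears C5 and C9.

What can be read off the drawing alone? C3 is bonded to the ring oxygen, and C8 is bonded to the ring carbonyl carbon. C5 bears the bromine and the aldehyde group, and C9 is a methylene end. Two bonds form, C8-C5 and C3-C9.

What might one reason from these atoms, with no calculation at hand? The forecaster reasoned that the aldehyde group and the bromine would make C5 electron-poor. It reasoned that C9 would carry the largest coefficient on the alkene. The forecaster argued, mistakenly, that the ring oxygen would raise the coefficient at C3, whereas in the diene's HOMO this donor raises the coefficient at the far end, C8. It concluded that C3-C9 should be well advanced at the transition state, and that C8-C5 should lag behind. The forecaster thought that C8-C5 would stretch further because it joins two substituted carbons. The forecaster guessed a length for each of the two bonds. The forecaster judged the transition state central, with product-like growth at C3-C9 balanced by the distant contact at C8-C5. The forecaster expected the ring to raise the barrier by giving up its delocalization, and it expected the activated alkene to lower the barrier. It guessed a single free-energy barrier from the complex of the two partners.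

Each of these claims needs testing, and the first requirement is a real saddle point. Does one exist? The optimised structure has a single imaginary frequency of 522i cm-1.

What does a finished bond measure here? The path closes with a C8-C5 distance of 1.56 Å at the product end of the path and a C3-C9 distance of 1.54 Å.

Now the contact between C8 and C5 at the saddle point. The geometry shows a C8-C5 distance of 2.62 Å at the transition state. The forecast of 2.72 Å for C8-C5 turned out 0.10 Å too long, which counts as a hit.

And the partner bond, between C3 and C9? The computed structure has a C3-C9 distance of 1.95 Å. The forecast of 2.12 Å for C3-C9 turned out 0.17 Å too long.

Distances leave one matter open, and a second measure is needed. The charges are IAO charges and the bond orders are of Wiberg's kind, in the IAO basis, at B3LYP-D3(BJ)/def2-SVP. The two forming bonds stand at C8-C5 with a bond order of 0.22 at the transition state and C3-C9 with a bond order of 0.51. C8-C5 has covered 23% of the way to its product bond order, and C3-C9 has covered 52% of the way to its product bond order. On average the two forming bonds stand at 37% of their change in bond order. The blind forecast that the transition state would be central does not hold: the saddle point is early.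

What of the sequence along the path? Along the path C3-C9 changes before C8-C5, and along the path the bonds change in one stage. Which bond carries the motion at the saddle point? Of the stretching of the two forming bonds in the imaginary mode, C3-C9 makes up 84%.

The new bonds are one part of the change, and the bonds of the old frameworks are another. What has happened to them at this point? Inside partner A the ring shows C1-C4 with a bond order of 1.46 at the transition state, C8-C1 with a bond order of 1.42 and C4-C3 with a bond order of 1.28. On partner B the alkene bond appears as C5-C9 with a bond order of 1.39.

Does charge pass from one molecule to the other? Partner A has given up 0.07 e of charge at the transition state, and partner B has taken up 0.07 e of charge at the transition state. Which pair of frontier orbitals stands closer? The gap from the HOMO of partner B to the LUMO of partner A at B3LYP-D3(BJ)/def2-SVP, 5.6 eV, is larger than the gap from the HOMO of partner A to the LUMO of partner B at B3LYP-D3(BJ)/def2-SVP, 4.3 eV.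

That leaves the energy, and a height means nothing until its terms are fixed. Unless something else is named, barriers are counted from the complex of the two partners and given in free energy (harmonic, 1 M), in the gas phase, at ωB97M-V/def2-TZVP//B3LYP-D3(BJ)/def2-SVP. Where does the step end? The full path comes out with a reaction energy of -16.3 kcal/mol between the minima at the two ends of the path, in free energy (harmonic, 1 M) at ωB97M-V/def2-TZVP//B3LYP-D3(BJ)/def2-SVP in the gas phase.

What does reshaping the partners cost, and what do they return at the saddle point? The 20.8 kcal/mol of electronic energy to distort partner A, the 12.2 kcal/mol of electronic energy to distort partner B and the electronic interaction energy of -18.4 kcal/mol between them add up to the barrier of 14.6 kcal/mol in electronic energy above the separated molecules at B3LYP-D3(BJ)/def2-SVP in the gas phase.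

One height remains to be settled, the climb from the complex. It comes out as a barrier of 30.0 kcal/mol above the complex of the two partners, in free energy (harmonic, 1 M) at ωB97M-V/def2-TZVP//B3LYP-D3(BJ)/def2-SVP in the gas phase. The blind forecast of 23.0 kcal/mol for the barrier in free energy (harmonic, 1 M) above the complex of the two partners at ωB97M-V/def2-TZVP//B3LYP-D3(BJ)/def2-SVP in the gas phase turned out 7.0 kcal/mol too low.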